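Student: How close can somebody come to the transition state of this ring closure from the drawn structures alone?

Tutor: Let us begin with what the forecaster could see, and what was hidden. It had the two structures, the list of bonds that change, the method and the medium. It had no energy, no length and no bond order from the calculation. The reactant is `N[C@@H](CO)/[CH:6]=[O+:7]\[O-:8]`. In it C6 is double-bonded to O7, O7 carries the formal positive charge, and O8, bonded only to O7, carries the formal negative charge. The product is `NC(CO)[CH:6]1[O:8][O:7]1`, where C6, O7 and O8 make a three-membered ring. So the terminal oxygen has to come round to the carbon: C6-O8 forms, and C6-O7 drops to a single bond, while the link between the two oxygens is drawn the same on both sides. The amino group and the hydroxymethyl group stand on the carbon next to C6 and take part in none of the changes.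

The forecaster reasoned that the angle at O7 would have to pinch hard and that the delocalised electrons of the open form would have to be given up. It expected these two demands to set the price of the climb, and it guessed a barrier on those grounds. The forecaster thought the release of energy would push the saddle point toward the reactant side, but it argued that the angle closing would require the new bond to be shortened a good deal before the system commits. It therefore expected a C6-O8 distance roughly midway between the two ends, and it guessed a central transition state.

Now to the calculation, starting with geometry. The path has a single stage. The optimised saddle point has C6-O8 measuring 2.00 Å at the transition state, and the ring ends with C6-O8 measuring 1.39 Å at the product end of the path. On that distance, the blind forecast of 1.95 Å for C6-O8 at the transition state was 0.05 Å too short, which counts as a hit.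

Next comes the question of height. For everything that follows, the level is ωB97M-V/def2-TZVP//B3LYP-D3(BJ)/def2-SVP in the gas phase and the energies are given in electronic energy, unless something else is named; a barrier is counted from the minimum at the reactant end of the path. The closure costs a 21.2 kcal/mol barrier in electronic energy above the minimum at the reactant end of the path at ωB97M-V/def2-TZVP//B3LYP-D3(BJ)/def2-SVP in the gas phase. The blind forecast of 20.0 kcal/mol for the barrier in electronic energy above the minimum at the reactant end of the path at ωB97M-V/def2-TZVP//B3LYP-D3(BJ)/def2-SVP in the gas phase was 1.2 kcal/mol too low, which counts as a hit. Beyond the saddle point the calculation finds a reaction energy of -24.4 kcal/mol in electronic energy between the minima at the two ends of the path at ωB97M-V/def2-TZVP//B3LYP-D3(BJ)/def2-SVP in the gas phase.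

What remains is how far the bonding itself has come at the top. A word on definitions: charges are IAO charges and bond orders are Wiberg bond orders in the IAO basis, at B3LYP-D3(BJ)/def2-SVP. The saddle point shows a bond order of 0.36 for C6-O8 at the transition state and a bond order of 1.39 for C6-O7. Counted along the path, C6-O8 has covered 10% of the way to its product bond order. As to where the saddle point lies, the blind forecast that the transition state would be central does not hold: this is an early transition state.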